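How high is the barrier of the step `C/[C:8](=[CH:7]/[C:4](c1ccc(Br)cc1)=[O:1])[O:3][CH:6]=O>>C[C:8](/[CH:7]=[C:4](/c1ccc(Br)cc1)[O:1][CH:6]=O)=[O:3]` at each level of theory, and how far does each level stand from the level at which the geometries were found?

O1-C6 has to form and O3-C6 has to break, so C6, the carbon of the formyl group, ends up on the other oxygen of the chain. Along that chain, C8-O3 rises to a double bond, C7-C8 drops to a single bond, C4-C7 rises to a double bond and O1-C4 drops to a single bond. The bromophenyl ring stays on C4 and the methyl group stays on C8. As drawn, from left to right, this step is a 1,5-shift of an acyl group between the two oxygens of an enol ester of a 1,3-dicarbonyl compound.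

The saddle point and the minima on both sides were optimised at B3LYP-D3(BJ)/def2-SVP, and every other level is a single point on those geometries. Two things are open: how high is the barrier at each level, and how do the two sides of the step compare in energy? Barriers are counted from the reactant at its lowest located minimum; unless something else is named they are given in electronic energy, in the gas phase, at B3LYP-D3(BJ)/def2-SVP.

For the climb to the saddle point, the calculation finds a 10.4 kcal/mol barrier in electronic energy above the reactant at its lowest located minimum at B3LYP-D3(BJ)/def2-SVP in the gas phase. The first single point yields a 10.2 kcal/mol barrier in electronic energy above the reactant at its lowest located minimum at B3LYP/def2-SVP//B3LYP-D3(BJ)/def2-SVP in the gas phase. Another functional brings a 13.7 kcal/mol barrier in electronic energy above the reactant at its lowest located minimum at M06-2X/6-31G(d)//B3LYP-D3(BJ)/def2-SVP in the gas phase. Its companion with another basis set returns a 13.3 kcal/mol barrier in electronic energy above the reactant at its lowest located minimum at M06-2X/def2-TZVP//B3LYP-D3(BJ)/def2-SVP in the gas phase. The next single point comes to an 8.6 kcal/mol barrier in electronic energy above the reactant at its lowest located minimum at PBE0-D3(BJ)/def2-TZVP//B3LYP-D3(BJ)/def2-SVP in the gas phase. The last of the series stands at an 11.7 kcal/mol barrier in electronic energy above the reactant at its lowest located minimum at ωB97M-V/def2-TZVP//B3LYP-D3(BJ)/def2-SVP in the gas phase.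

Now the two sides of the step. On the geometry's own terms, the computed result is a reaction energy in electronic energy between the separate, relaxed molecules of the two sides at B3LYP-D3(BJ)/def2-SVP in the gas phase that comes to 0.5 kcal/mol. Beside it stands a reaction energy in electronic energy between the separate, relaxed molecules of the two sides at B3LYP/def2-SVP//B3LYP-D3(BJ)/def2-SVP in the gas phase that comes to 0.9 kcal/mol. Next comes a reaction energy in electronic energy between the separate, relaxed molecules of the two sides at M06-2X/6-31G(d)//B3LYP-D3(BJ)/def2-SVP in the gas phase that comes to 0.8 kcal/mol. Then there is a reaction energy in electronic energy between the separate, relaxed molecules of the two sides at M06-2X/def2-TZVP//B3LYP-D3(BJ)/def2-SVP in the gas phase that comes to 0.5 kcal/mol. The series goes on with a reaction energy in electronic energy between the separate, relaxed molecules of the two sides at PBE0-D3(BJ)/def2-TZVP//B3LYP-D3(BJ)/def2-SVP in the gas phase that comes to 0.3 kcal/mol. It closes with a reaction energy in electronic energy between the separate, relaxed molecules of the two sides at ωB97M-V/def2-TZVP//B3LYP-D3(BJ)/def2-SVP in the gas phase that comes to 0.7 kcal/mol.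

How far, then, does each single point stand from the level of the geometries? Taking the levels in the same order, set against B3LYP-D3(BJ)/def2-SVP, B3LYP/def2-SVP//B3LYP-D3(BJ)/def2-SVP moves the barrier, counted from the reactant at its lowest located minimum, by 0.1 kcal/mol, which counts as about the same, both in electronic energy in the gas phase. For the next level, set against B3LYP-D3(BJ)/def2-SVP, M06-2X/6-31G(d)//B3LYP-D3(BJ)/def2-SVP raises the barrier, counted from the reactant at its lowest located minimum, by 3.3 kcal/mol, both in electronic energy in the gas phase. For its companion, set against B3LYP-D3(BJ)/def2-SVP, M06-2X/def2-TZVP//B3LYP-D3(BJ)/def2-SVP raises the barrier, counted from the reactant at its lowest located minimum, by 3.0 kcal/mol, both in electronic energy in the gas phase. Next in line, set against B3LYP-D3(BJ)/def2-SVP, PBE0-D3(BJ)/def2-TZVP//B3LYP-D3(BJ)/def2-SVP lowers the barrier, counted from the reactant at its lowest located minimum, by 1.8 kcal/mol, both in electronic energy in the gas phase. Finally, set against B3LYP-D3(BJ)/def2-SVP, ωB97M-V/def2-TZVP//B3LYP-D3(BJ)/def2-SVP raises the barrier, counted from the reactant at its lowest located minimum, by 1.3 kcal/mol, both in electronic energy in the gas phase.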